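Let us start with what is drawn on the board. The reaction of the methoxymethyl member is `Clc1ccc([CH:8]=[N+:9]=[N-:1])cc1.COCC[C:7]#[CH:4]>>COCC[C:7]1=[CH:4][N:1]=[N:9][C@H:8]1c1ccc(Cl)cc1`, and that of the ethoxy member is `Clc1ccc([CH:8]=[N+:9]=[N-:1])cc1.CCOC[C:7]#[CH:4]>>CCOC[C:7]1=[CH:4][N:1]=[N:9][C@H:8]1c1ccc(Cl)cc1`. The aryl diazo partner is the same in each: C8 carries a hydrogen and a para-chlorophenyl ring, N9 stands in the middle, and N1 is the terminal nitrogen. On the alkyne, C4 is the terminal carbon with its hydrogen, and C7 carries the ether chain. Two bonds must form, C8-C7 and N1-C4. In the drawn product a ring of five atoms holds C8, C7, C4, N1 and N9, with C7-C4 as a double bond and C8-N9 as a single bond.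

The change we are looking at lies in the chain on C7, outside the reacting atoms. Directly on C7 each member has a methylene. In the ethoxy member the ether oxygen stands on that methylene and carries an ethyl group. In the methoxymethyl member a second methylene comes in between, and the oxygen carries a methyl group.

What would that do? The forecaster reasoned that an oxygen one carbon away from C7 would withdraw inductively and make the triple bond a marginally better acceptor for the diazo carbon. It argued that moving the oxygen one carbon out would attenuate this almost entirely. The forecaster concluded that the two barriers should be essentially the same, with the ethoxy member marginally the lower.

Energies are given in electronic energy at ωB97M-V/def2-TZVP//B3LYP-D3(BJ)/def2-SVP in the gas phase and a barrier is counted from the separated molecules, unless something else is named. On the barriers themselves, the blind forecast that the two barriers would come out about the same does not hold: the barrier in electronic energy above the separated molecules at ωB97M-V/def2-TZVP//B3LYP-D3(BJ)/def2-SVP in the gas phase for the ethoxy member, 14.0 kcal/mol, is lower than that for the methoxymethyl member, 16.0 kcal/mol. The blind forecast of 0.5 kcal/mol for the gap between the two barriers in electronic energy above the separated molecules at ωB97M-V/def2-TZVP//B3LYP-D3(BJ)/def2-SVP in the gas phase came out 1.5 kcal/mol too small. On the board we now write that the barrier in electronic energy above the separated molecules at ωB97M-V/def2-TZVP//B3LYP-D3(BJ)/def2-SVP in the gas phase of the methoxymethyl member lies 2.0 kcal/mol above that of the ethoxy member.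

Now we turn to each transition state, where the reacting atoms form a ring of five atoms. Our attention goes to C8-C7, the new bond on the carbon that carries the chain, and then to N1-C4 at the terminal carbon. The bond orders are of Wiberg's kind, in the IAO basis, at B3LYP-D3(BJ)/def2-SVP. Reading these two bonds against each other, C8-C7 and N1-C4 are about equally far along at the transition state of the ethoxy member. At the transition state of the methoxymethyl member, C8-C7 and N1-C4 are about equally far along. Setting the members side by side, the two members are about the same in the mean share of their change in bond order that the two forming bonds have made, the share of its change in bond order that C8-C7 has made, the share of its change in bond order that N1-C4 has made and the synchronicity, all at the transition state. As for the place on the path, the transition state is early in both members.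

Where does the step end? At the ring on the right of our two drawings, the reaction energy in electronic energy between the separate, relaxed molecules of the two sides at ωB97M-V/def2-TZVP//B3LYP-D3(BJ)/def2-SVP in the gas phase for the ethoxy member, -53.8 kcal/mol, and that for the methoxymethyl member, -54.6 kcal/mol, are about the same. We close with a second energy for the same pair: the barrier in electronic energy above the separated molecules at B3LYP-D3(BJ)/def2-SVP in the gas phase for the ethoxy member, 9.4 kcal/mol, is lower than that for the methoxymethyl member, 11.8 kcal/mol.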